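At the reactant end of the path stand two molecules, the diazo compound `COC(=O)C=[N+]=[N-]` and the alkyne `CC#CC=O`. With labels on the reacting atoms, the reaction as drawn is `COC(=O)[CH:8]=[N+:3]=[N-:1].C[C:7]#[C:2]C=O>>COC(=O)[C@@H:8]1[N:3]=[N:1][C:2](C=O)=[C:7]1C`. As drawn, from left to right, this step is a 1,3-dipolar cycloaddition of a diazo compound to an alkyne.

Start with what a chemist can read off the drawing. In the diazo compound, C8 carries the ester group and one hydrogen and is joined to N3, and N3 is joined to the end nitrogen N1. N3 carries the formal plus charge and N1 the formal minus charge. In the alkyne, C7 carries the methyl group, C2 carries the aldehyde group, and a triple bond joins the two. On the right of the arrow the same five atoms make a ring, with C8, N3, N1, C2 and C7 in that order around it, the ester group on C8, the aldehyde group on C2 and the methyl group on C7. Two bonds form, C8-C7 and N1-C2. C8-N3 is double on the left and single on the right. C7-C2 is triple on the left and double on the right.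

A word on the numbers before going on. What follows is electronic energy at B3LYP-D3(BJ)/def2-SVP in the gas phase, with each barrier counted from the complex of the two partners, wherever nothing else is named. Bond orders are Wiberg bond orders in the IAO basis.

Where does the transition state lie? The transition state is reached at 33% of the stretch of the path in which the bonds change. In that structure the atoms to watch are C8 and C7, and N1 and C2. 33% of the way along the stretch of the path in which the bonds change, the electronic energy at B3LYP-D3(BJ)/def2-SVP in the gas phase lies 22.3 kcal/mol above the complex of the two partners; C8-C7 measures 2.11 Å (bond order 0.38), N1-C2 measures 2.37 Å (0.23). The climb to that point comes out as a 22.3 kcal/mol barrier above the complex of the two partners, in electronic energy at B3LYP-D3(BJ)/def2-SVP in the gas phase. Beside it stands a 23.6 kcal/mol barrier above the complex of the two partners, in electronic energy at ωB97M-V/def2-TZVP//B3LYP-D3(BJ)/def2-SVP in the gas phase.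

How far have the bond changes come at that point? Judged by how far the bond changes have come at the transition state, 30% on average (under 40% early, over 60% late), the transition state is early; the per cent of the stretch says where it lies on the way, which is another measure. Which of the two new bonds has come further there? At the transition state, N1-C2 is less advanced than C8-C7.

Anyone making this ring wants to know how the two new bonds share the work. Do C8-C7 and N1-C2 change together or one after the other? Along the path N1-C2 lags behind C8-C7. The mark to read for each new bond is where it passes the middle of its change. C8-C7 reaches half of its change at 40% of the stretch of the path in which the bonds change, and N1-C2 reaches half of its change at 61% of that stretch. Along the path the bonds change in one stage.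

Then come the same pairs of atoms to check, C8 with C7 and N1 with C2. 97% of the way along the stretch of the path in which the bonds change, the electronic energy at B3LYP-D3(BJ)/def2-SVP in the gas phase lies 19.1 kcal/mol below the complex of the two partners; C8-C7 measures 1.53 Å (bond order 0.96), N1-C2 measures 1.57 Å (0.96). The point at 97% of that stretch is not the path's end: its energy stands 15.4 kcal/mol above the minimum at the product end of the path. The calculation gives a -34.5 kcal/mol reaction energy between the minima at the two ends of the path, in electronic energy at B3LYP-D3(BJ)/def2-SVP in the gas phase.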